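In `C[C:8]([CH3:4])=[C:2](C)[N-:6][N+:10]#[C:5]c1ccncc1>>C[C:8](=[CH2:4])/[C:2](C)=[N:6]\[N:10]=[CH:5]\c1ccncc1`, the bond H4-C5 has to be made and the bond H4-C4 has to be broken. The step drawn here, read from left to right, is a [1,6] shift of hydrogen from a methyl group, cis to the dipole on the far carbon of the vinyl group, to the nitrile carbon of an N-vinyl nitrile imine, giving an azine. This shift is one of two rival steps of this nitrile imine, and this calculation does not show it to beat the other, ring closure to a 4H-pyrazole.

Six atoms make up the chain between the two ends of the shift: C4, C8, C2, N6, N10 and C5. In the reactant, N6 bears a formal negative charge and N10 a formal positive charge, and N10 is triply bonded to C5. C5 carries no hydrogen; its one substituent is a six-membered pyridine ring, attached through the ring carbon opposite the ring nitrogen. C2 bears a methyl group and is singly bonded to N6 and doubly bonded to C8. C8 bears two methyl groups, and C4 is the carbon of one of them. H4 passes from C4 to C5, where it becomes the one hydrogen on that carbon in the product. C4 ends as a methylene end with two hydrogens. C4-C8 rises to a double bond and C8-C2 drops to a single bond. C2-N6 rises to a double bond and N10-C5 drops to a double bond. The azine drawn as the product bears no formal charges.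

Every structure stays as optimised in the gas phase; a solvent model changes the energy alone; barriers are heights above the reactant at its lowest located minimum; barriers are told in electronic energy, at B3LYP-D3(BJ)/def2-SVP. This step's barrier is 24.0 kcal/mol in the gas phase and 23.7 kcal/mol in a conductor-like polarizable continuum model of acetonitrile: the change of medium shifts the barrier by -0.3 kcal/mol. With 99 steps of this class counted, the median of the shifts is -0.7 kcal/mol, and -1.1 kcal/mol to -0.3 kcal/mol is the span of eight in ten; this step is one of the counted; it lies at the upper edge of that span. Where a further step of this class comes in, the barrier in the gas phase less 0.7 kcal/mol serves as the estimate of the one in the conductor-like model of acetonitrile, plus or minus 0.4 kcal/mol (so far does the span reach from its median); the margin tells how well the one medium's barrier can stand in for the other's, nothing on the continuum model's accuracy; with 0.4 kcal/mol of margin on 0.7 kcal/mol, eight cases of ten share the sign of the shift, while its size runs from -1.1 kcal/mol to -0.3 kcal/mol: which way is settled, how far is not. On the present step 24.0 kcal/mol less 0.7 kcal/mol comes out at 23.3 kcal/mol; the barrier computed in the conductor-like model of acetonitrile is 23.7 kcal/mol; the gap, 0.4 kcal/mol, lies inside the margin; without the 0.7 kcal/mol of the rule the gap is 0.3 kcal/mol, the smaller of the two: here the 0.7 kcal/mol takes the estimate further off.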